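`N#CC/[CH:7]=[S+:1]/[O-:8].FC(F)(F)[C:2]#[C:9]C(F)(F)F`

What happens to the barrier of this ring closure when the group on C7 is exchanged?

Let us begin at that one position. C7 is the carbon bonded to S1, and six groups are tried on it: cyanomethyl, (methoxycarbonyl)methyl, methyl, dimethoxymethyl, 4-acetylphenyl and propyl. The partner is the same each time, `FC(F)(F)[C:2]#[C:9]C(F)(F)F`, with its two trifluoromethyl groups on C2 and C9. Take the cyanomethyl member as the model: `N#CC/[CH:7]=[S+:1]/[O-:8].FC(F)(F)[C:2]#[C:9]C(F)(F)F>>N#CC[C@H:7]1[S:1][O:8][C:9](C(F)(F)F)=[C:2]1C(F)(F)F`.

All six share this bond work. The chain C7, S1, O8 carries a formal plus charge on S1 and a formal minus charge on O8, and its two outer atoms meet the two alkyne carbons. C7-C2 forms and O8-C9 forms, two new bonds in all. C7-S1 drops to a single bond, and C2-C9, drawn as a triple bond, is a double bond in the product. At the transition state the reacting atoms form a ring of five atoms.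

The variation sits directly on a reacting atom, and in every member a carbon is what C7 carries. Three groups can be put side by side: cyanomethyl, (methoxycarbonyl)methyl and propyl each place a methylene carbon on C7, with a cyano group, an ester group or a two-carbon chain beyond it. Methyl stands alone with its single carbon. In dimethoxymethyl the attached carbon bears two oxygens, and in 4-acetylphenyl it belongs to a six-membered ring, as `CC(=O)c1ccc(/C=[S+]/[O-])cc1` shows, with the acetyl group on the opposite ring carbon.

How high are the barriers, then? For the energies that come now, barriers are counted from the separated molecules; unless something else is named they are given in electronic energy, in the gas phase, at ωB97M-V/def2-TZVP//B3LYP-D3(BJ)/def2-SVP. The highest barriers in electronic energy above the separated molecules at ωB97M-V/def2-TZVP//B3LYP-D3(BJ)/def2-SVP in the gas phase in the series are about the same: 14.2 kcal/mol for the dimethoxymethyl member and 14.1 kcal/mol for the cyanomethyl member. Turning to the next pair, the barrier in electronic energy above the separated molecules at ωB97M-V/def2-TZVP//B3LYP-D3(BJ)/def2-SVP in the gas phase for the (methoxycarbonyl)methyl member, 12.6 kcal/mol, and that for the methyl member, 12.8 kcal/mol, are about the same. The remaining two groups complete the six: the barrier in electronic energy above the separated molecules at ωB97M-V/def2-TZVP//B3LYP-D3(BJ)/def2-SVP in the gas phase for the 4-acetylphenyl member, 11.7 kcal/mol, and that for the propyl member, 12.5 kcal/mol, are about the same. Across the series the calculation gives a range of 2.5 kcal/mol between the lowest and the highest value of the barrier in electronic energy above the separated molecules at ωB97M-V/def2-TZVP//B3LYP-D3(BJ)/def2-SVP in the gas phase in the series.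

Now the transition states. By bond order is meant the Wiberg bond order in the IAO basis, at B3LYP-D3(BJ)/def2-SVP. How far have the two new bonds come? The transition state is early in all six members. In figures, on average the two forming bonds stand at 28% of their change in bond order at the transition state of the methyl member, and on average the two forming bonds stand at 27% of their change in bond order at the transition state of the 4-acetylphenyl member.

How evenly do the two new bonds change? The optimised structures have a synchronicity of 0.98 at the transition state of the cyanomethyl member, a synchronicity of 0.98 at the transition state of the dimethoxymethyl member and a synchronicity of 0.95 at the transition state of the (methoxycarbonyl)methyl member. The other three groups come with a synchronicity of 0.93 at the transition state of the methyl member, a synchronicity of 0.93 at the transition state of the propyl member and a synchronicity of 0.91 at the transition state of the 4-acetylphenyl member. Bond by bond, O8-C9 and C7-C2 are about equally far along at the transition state of the cyanomethyl member, with 2.36 Å for C7-C2 and 2.03 Å for O8-C9 at the transition state of the cyanomethyl member.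

Now the reaction energies, group by group. Among the groups with a methylene carbon on C7, the calculation has a reaction energy for the cyanomethyl member of -61.6 kcal/mol in electronic energy between the separate, relaxed molecules of the two sides at ωB97M-V/def2-TZVP//B3LYP-D3(BJ)/def2-SVP in the gas phase. Beside it stands a reaction energy for the (methoxycarbonyl)methyl member of -63.9 kcal/mol in electronic energy between the separate, relaxed molecules of the two sides at ωB97M-V/def2-TZVP//B3LYP-D3(BJ)/def2-SVP in the gas phase. The third of these groups comes with a reaction energy for the propyl member of -60.1 kcal/mol in electronic energy between the separate, relaxed molecules of the two sides at ωB97M-V/def2-TZVP//B3LYP-D3(BJ)/def2-SVP in the gas phase. The single carbon on C7 brings a reaction energy for the methyl member of -59.5 kcal/mol in electronic energy between the separate, relaxed molecules of the two sides at ωB97M-V/def2-TZVP//B3LYP-D3(BJ)/def2-SVP in the gas phase. With two oxygens on the attached carbon there is a reaction energy for the dimethoxymethyl member of -62.2 kcal/mol in electronic energy between the separate, relaxed molecules of the two sides at ωB97M-V/def2-TZVP//B3LYP-D3(BJ)/def2-SVP in the gas phase. The six-membered ring on C7 comes with a reaction energy for the 4-acetylphenyl member of -59.0 kcal/mol in electronic energy between the separate, relaxed molecules of the two sides at ωB97M-V/def2-TZVP//B3LYP-D3(BJ)/def2-SVP in the gas phase.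

Does the reaction energy go along with the barrier here?

Among the six members, in six of the eight pairs that differ in both, the lower barrier in electronic energy above the separated molecules at ωB97M-V/def2-TZVP//B3LYP-D3(BJ)/def2-SVP in the gas phase goes with the higher reaction energy between the separate, relaxed molecules of the two sides, in the other two with the lower; in one further pair the barrier differs though the reaction energy does not.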